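Start with what sits where in the drawing. In the alcohol `C[CH2:3][OH:8]`, C3 carries a methyl group, the hydroxyl oxygen O8 and H3, and H8 sits on O8. In the aldehyde `c1coc(C[CH:5]=[O:7])c1`, C5 is double-bonded to O7 and carries a methylene group, and that methylene joins a furan ring at the carbon next to the ring oxygen. The whole step is drawn as `C[CH2:3][OH:8].c1coc(C[CH:5]=[O:7])c1>>C[CH:3]=[O:8].c1coc(C[CH2:5][OH:7])c1`.

Each side of the arrow holds one alcohol and one carbonyl compound. C3 ends up as the carbonyl carbon of `C[CH:3]=[O:8]`, and C5 ends up as the alcohol carbon of `[OH:7][CH2:5]Cc1ccco1`, with the former H3 on C5 and the former H8 on O7. H3-C5 forms and H8-O7 forms, while H3-C3 breaks and O8-H8 breaks. C3-O8 rises to a double bond and C5-O7 drops to a single bond.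

The step drawn here, read from left to right, is an uncatalysed transfer of two hydrogens from an alcohol to a carbonyl group.

The forecaster reasoned that moving H3 as a hydride from a neutral carbon to a neutral carbon would be costly with no metal centre to polarise the carbonyl group. The forecaster argued that H3-C3 would have to stretch and C3 flatten before real bonding to C5 developed, so H3-C3 would change before H3-C5. The forecaster expected H8 to cross between the oxygens easily and to travel along with H3, so the path should run in one stage. The forecaster judged the two sides to be close to balanced in energy, so the transition state should be central.

Now to the path itself: what follows is electronic energy at B3LYP-D3(BJ)/def2-SVP in the gas phase, with each barrier counted from the complex of the two partners, wherever nothing else is named. The bond orders are of Wiberg's kind, in the IAO basis and the charges are IAO charges.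

Watch H3 on C3 and H8 on O8. The point at 5% of the stretch of the path in which the bonds change has an electronic energy at B3LYP-D3(BJ)/def2-SVP in the gas phase of 13.0 kcal/mol above the complex of the two partners, with 1.84 Å for H3-C5 (bond order 0.07), 1.65 Å for H8-O7 (0.10), 1.11 Å for H3-C3 (0.87), 0.98 Å for O8-H8 (0.77).

Where does the transition state lie? The transition state is reached at 51% of the stretch of the path in which the bonds change.

For the height of that saddle point, the calculation arrives at a barrier that comes to 33.7 kcal/mol in electronic energy above the complex of the two partners at ωB97M-V/def2-TZVP//B3LYP-D3(BJ)/def2-SVP in the gas phase. Next to that figure stands a barrier that comes to 29.7 kcal/mol in electronic energy above the complex of the two partners at B3LYP-D3(BJ)/def2-SVP in the gas phase. The blind forecast of 38.0 kcal/mol for the barrier in electronic energy above the complex of the two partners at B3LYP-D3(BJ)/def2-SVP in the gas phase proved 8.3 kcal/mol too high.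

Do the bonds at H3 change one after the other? H3-C3 is half changed at 50% of the stretch of the path in which the bonds change, and H3-C5 is half changed at 50% of that stretch. At H8, O8-H8 is half changed at 52% of that stretch, and H8-O7 is half changed at 52% of that stretch. H3-C3 and H3-C5 are about equally far along at the transition state. On the sequence at H3, the blind forecast that H3-C3 would change before H3-C5 along the path stays open: the calculation does not settle it. The blind forecast that the transition state would be central holds: the four forming and breaking bonds have made 49% of their change in bond order at the transition state, on average: by that measure (under 40% early, over 60% late) it is central; where it lies on the way, in per cent of the stretch, is another measure. As for the shape of the path, the blind forecast that the path would run in one stage holds: the path runs in one stage.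

On the far side of the saddle point, look again at H3 and H8. The point at 93% of the stretch of the path in which the bonds change has an electronic energy at B3LYP-D3(BJ)/def2-SVP in the gas phase of 11.2 kcal/mol above the complex of the two partners, with 1.11 Å for H3-C5 (bond order 0.87), 0.98 Å for H8-O7 (0.76), 1.84 Å for H3-C3 (0.06), 1.60 Å for O8-H8 (0.11). The point at 93% of that stretch is not the path's end: its energy stands 11.8 kcal/mol above the minimum at the product end of the path. The step comes out with a -0.6 kcal/mol reaction energy in electronic energy between the minima at the two ends of the path at B3LYP-D3(BJ)/def2-SVP in the gas phase.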